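The path begins at its reactant end, where every bond still stands as drawn in the two separate molecules: `[CH2:2]=[S+:9][O-:5].C/[CH:4]=[CH:6]\c1cc(F)cc(F)c1>>C[C@@H:4]1[O:5][S:9][CH2:2][C@@H:6]1c1cc(F)cc(F)c1`. As drawn, from left to right, this step is a 1,3-dipolar cycloaddition of a sulfine (a thiocarbonyl oxide) to an alkene.

The sulfine is a chain of three atoms. C2, a methylene end bearing two hydrogens, is doubly bonded to S9, and S9 is singly bonded to O5. The drawing places a formal positive charge on S9 and a formal negative charge on O5. This molecule carries no substituent at any of its three atoms.

The alkene offers two carbons, C4 and C6, joined by a double bond, and each of them bears one hydrogen. C4 carries a methyl group. C6 carries a phenyl ring with two fluorine atoms, both meta to the ring carbon bonded to C6. The methyl group and the aryl group stand cis across the double bond as drawn.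

Two new bonds join these molecules. C2-C6 forms between the methylene end of the sulfine and the aryl-bearing carbon of the alkene. O5-C4 forms between the oxygen end of the sulfine and the methyl-bearing carbon. C2-S9 drops to a single bond, and C6-C4 drops to a single bond. S9-O5 is drawn as a single bond at both ends of the step. Nothing breaks as drawn.

Each new bond ties one terminus of the three-atom chain to one alkene carbon, so a ring of five atoms closes in the product. Going around it, the ring runs through C4, O5, S9, C2 and C6, and it holds one oxygen, one sulfur and three carbons. The drawn product carries no formal charge. C4 keeps its methyl group and C6 its aryl ring, and both carbons are drawn as stereocentres.

At the saddle point, C2, S9, O5, C4 and C6 are the reacting atoms and form a ring of five atoms, and the transition state is endo. The path was followed from that saddle point down to both ends.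

Counted from the complex of the two partners, the energies are electronic, at B3LYP-D3(BJ)/def2-SVP in the gas phase; how far a bond has come is measured by the share made of its change in Wiberg bond order from end to end of the path. 16.8 kcal/mol is the barrier, -34.9 kcal/mol the reaction energy. At the saddle point C2-C6 measures 2.23 Å (bond order 0.37) and O5-C4 measures 2.19 Å (bond order 0.31). At the saddle point the two forming bonds have come 35% of their way on the mean; its class, 299 steps computed alike, has a median of 37%, with eight of ten from 33% to 39%: this step lies inside that span. Halved at the median of their reaction energies, -30.6 kcal/mol, these steps show a median of 36% at the saddle points of the more downhill half and of 38% in the other half: in this class the bonds have come less far at the saddle points of the more downhill steps; this step is of the more downhill half. Three classes computed alike, in the order of their median reaction energies, each with that median and with the median of how far the bonds have come at its saddle points: an intramolecular Diels-Alder reaction, 166 steps: -36.3 kcal/mol, 35%; this step's class, 299 steps: -30.6 kcal/mol, 37%; a [2+2] cycloreversion of a beta-lactam to an alkene and an isocyanate, 34 steps: +13.8 kcal/mol, 66%. A next step of this step's class has 4 points to allow for around the class's median: eight of ten or more of its steps keep within that; less far the more downhill that next step is. The def2-SVP basis is too small for the bonds of oxidised sulfur. On the same geometries the more reliable ωB97M-V/def2-TZVP gives this step a barrier of 24.5 kcal/mol and a reaction energy of -30.1 kcal/mol. At ωB97M-V/def2-TZVP the median reaction energy for this step's class would be about -27 kcal/mol in place of -30.6 kcal/mol.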